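Notes to self on this step. The forecaster saw the structures, the bonds that change, the level, the medium and what was asked. It saw no number of the calculation.

The step as drawn: `C[C:5](C)=[N+:9]=[N-:3].COC(OC)[C:2]#[CH:1]>>COC(OC)[C:2]1=[CH:1][N:3]=[N:9][C:5]1(C)C`. The step drawn here, read from left to right, is a 1,3-dipolar cycloaddition of a diazo compound to an alkyne. Partner A is `C[C:5](C)=[N+:9]=[N-:3]`, which bears N3, C5 and N9, and partner B is `[CH:1]#[C:2]C(OC)OC`, which bears C1 and C2.

Reading the drawing: C5 carries two methyl groups, C2 carries the carbon with the two methoxy groups, and C1 is the terminal alkyne carbon with its hydrogen. C5-C2 and N3-C1 are the two bonds that form, and the product has a five-membered ring made of C5, N9, N3, C1 and C2.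

The forecaster reasoned that the two methyl groups would make C5 strongly nucleophilic. It expected electrons to flow from C5 toward the alkyne. It judged that the acetal group on C2 would only mildly polarize the triple bond, so the alkyne should count as unactivated. The forecaster concluded that the barrier should be not very low, and that the raised nucleophilicity of the diazo carbon should keep it in check.

At the saddle point both forming bonds should still be long. The forecaster expected C5-C2 to be a little shorter than N3-C1. The meeting of the dimethyl carbon with the substituted C2 should stretch C5-C2 somewhat. The forecaster reasoned that the step would be strongly exothermic because two pi bonds would be traded for two sigma bonds and a ring. It concluded that the transition state should come early, with the ring far from closed.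

Now the calculation. The setting, unless another is named: electronic energy, ωB97M-V/def2-TZVP//B3LYP-D3(BJ)/def2-SVP, the gas phase, with a barrier measured from the complex of the two partners.

The first question is how high the climb is. The calculation gives a 15.5 kcal/mol barrier at ωB97M-V/def2-TZVP//B3LYP-D3(BJ)/def2-SVP in the gas phase, in electronic energy, above the complex of the two partners. The blind forecast of 13.0 kcal/mol for the barrier in electronic energy above the complex of the two partners at ωB97M-V/def2-TZVP//B3LYP-D3(BJ)/def2-SVP in the gas phase came out 2.5 kcal/mol too low. For the whole step there is a -58.4 kcal/mol reaction energy at ωB97M-V/def2-TZVP//B3LYP-D3(BJ)/def2-SVP in the gas phase, in electronic energy, between the minima at the two ends of the path.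

Next comes the geometry of the saddle point, which has a single imaginary frequency of 406i cm-1. One forming bond stands with C5-C2 at 2.34 Å at the transition state. The forecast of 2.30 Å for C5-C2 came out 0.04 Å too short, which counts as a hit. The other stands with N3-C1 at 2.28 Å. The forecast of 2.38 Å for N3-C1 came out 0.10 Å too long, which counts as a hit. The guess that C5-C2 would be a little shorter than N3-C1 did not hold, though: C5-C2 is the longer of the two. For scale, the calculation places C5-C2 at 1.51 Å at the product end of the path and N3-C1 at 1.43 Å.

Turning to the frontier orbitals, the gap from the HOMO of partner A to the LUMO of partner B at B3LYP-D3(BJ)/def2-SVP, 6.0 eV, is smaller than the gap from the HOMO of partner B to the LUMO of partner A at B3LYP-D3(BJ)/def2-SVP, 6.4 eV.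

Charges and bond orders come next, and charges are IAO charges and bond orders are Wiberg bond orders in the IAO basis, at B3LYP-D3(BJ)/def2-SVP. How much charge moves? Partner A has given up 0.13 e of charge at the transition state, and partner B has taken up 0.13 e of charge at the transition state.

At the forming bonds, the bond order of C5-C2 at the transition state, 0.26, and that of N3-C1, 0.26, are about the same. The bonds already present in the partners carry a bond order of 1.30 for C5-N9 at the transition state, a bond order of 2.58 for C2-C1 and a bond order of 2.27 for N9-N3.

Now, how far have the bonds come? C5-C2 has covered 26% of the way to its product bond order, and N3-C1 has covered 23% of the way to its product bond order. The two forming bonds have made 25% of their change in bond order on average, with a synchronicity of 0.94 at the transition state. The blind forecast that the transition state would be early holds: the saddle point is early.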